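Look at what sits around the reacting atoms in `c1c([C@]2(COc3cnc(C)nc3C)C[C@H]2C(N(C[CH:8]=[CH2:5])c2[c:3]c(c(F)cn2)OC)=O)cccc1>>[c:3]12[CH2:5][CH:8]CN(c2ncc(c1OC)F)C([C@H]1[C@](C1)(COc1c(C)nc(nc1)C)c1ccccc1)=O`. C3 is a carbon of the pyridine ring and carries no hydrogen. One of its neighbours bears the methoxy group, the other bears the amide nitrogen, and the fluorine stands one carbon beyond the methoxy carbon. That amide nitrogen also carries the allyl group, whose terminal methylene is C5 and whose inner alkene carbon is C8. Its remaining substituent is a carbonyl group joined to a cyclopropane ring that bears a phenyl group. The change drawn is an attack of an aryl radical on an allyl group that makes a six-membered ring. Which bonds have to change? C5-C3 forms, nothing in the drawing breaks, and C5-C8 drops to a single bond. In the product, the open valence sits on C8, inside the new ring. What do you ask next? How close do C5 and C3 come at the transition state, and how much has the double bond stretched there? The computed structure shows C5-C3 of length 2.32 Å at the saddle. The allyl double bond shows C5-C8 measuring 1.32 Å at the path's start and a C5-C8 distance of 1.35 Å at the saddle. And the product? The computed geometry has C5-C3 at 1.51 Å at the product end of the path and a C5-C8 distance of 1.48 Å at the product end. Now you can ask how high the barrier is and where the step finishes. For the energies, note that gas-phase electronic energy is meant, counted from the minimum at the start of the path. OrbMol v2 (a neural network potential) supplied the geometries and energies. The calculation returns a 2.9 kcal/mol barrier. The step comes with a -42.2 kcal/mol reaction energy, between the minima at either end. One starting conformer stands behind the barrier. The potential stands in for ωB97M-V in def2-TZVPD.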